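Which bonds have to be made and which have to be lost in `C/[N:5]=[N+:9](\C)[N-:8]C1CC1.C1C[CH:6]=[CH:2]O1>>C[N:5]1[N:9](C)[N:8](C2CC2)[C@@H:6]2CCO[C@H:2]12`?

As drawn, from left to right, this step is a 1,3-dipolar cycloaddition of an azimine to an alkene.

Two bonds form: N5-C2 and N8-C6. N5-N9 drops to a single bond, and C2-C6 drops to a single bond. N9-N8 is drawn as a single bond on both sides of the arrow.

What does the molecule with three nitrogens bring to these bonds? Its open chain runs N5, N9, N8. N5 bears a methyl group and is joined to N9 by the double bond. N9, the middle atom of the chain, bears another methyl group and the formal positive charge. N8 bears a cyclopropyl group and the formal negative charge.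

What does the other molecule bring? It is a five-membered ring of four carbons and one oxygen, and C2-C6 is its one double bond. C2 bears the ring oxygen and one hydrogen. C6 bears one hydrogen and a ring methylene group, and a further methylene group links that carbon to the oxygen.

Which end of the chain meets which carbon? N5, the end with the methyl group, meets C2, the carbon on oxygen. N8, the end with the cyclopropyl group, meets C6.

What is new in the product? A five-membered ring of N5, N9, N8, C6 and C2 now stands fused to the oxygen ring along C2-C6. The three nitrogens carry formal charges nowhere. C2 now bears N5 as well as the ring oxygen, C6 now bears N8, and each keeps one hydrogen and has a configuration as drawn.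

Gas phase, electronic energies, barriers from the separated molecules; the geometries come from B3LYP-D3(BJ)/def2-SVP. Between M06-2X/def2-TZVP and ωB97M-V/def2-TZVP this step's barrier moves by -1.0 kcal/mol: from 19.8 kcal/mol to 18.8 kcal/mol. The class's own record, 162 steps computed alike: a median move of -0.6 kcal/mol, eight of ten from -1.4 kcal/mol to +0.2 kcal/mol: this step lies inside that span. In eight of ten or more of these steps the class's median, added to the barrier at M06-2X/def2-TZVP, gave the barrier at ωB97M-V/def2-TZVP to within 0.8 kcal/mol: on a next step of the class computed alike allow for that much. On this step itself 19.8 kcal/mol with the median added gives 19.2 kcal/mol, 0.4 kcal/mol from the 18.8 kcal/mol at ωB97M-V/def2-TZVP: within that allowance; with nothing added the two barriers lie 1.0 kcal/mol apart; this step is one of the 162 steps counted.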